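Six atoms form the ring in which the bonds change at the saddle point, and a careful reader asks at once which six; the reaction as drawn names them: `CO[C:2]1=[CH:3][CH:6]=[CH:8]C1.C1COC([CH:4]=[O:9])O1>>CO[C@:2]12C[C@H:8]([CH:6]=[CH:3]1)[O:9][C@@H:4]2C1OCCO1`.

The step drawn here, read from left to right, is a hetero-Diels-Alder reaction of a diene with a heterodienophile.

The carbon ring supplies C2, C3, C6 and C8, and the aldehyde group supplies C4 and O9. C2 carries the methoxy group, and C4 is bonded to the ring carbon that stands between two oxygen atoms. Two bonds form: C2-C4 and C8-O9. C4-O9 drops to a single bond, C2-C3 and C6-C8 each drop to a single bond, and C3-C6 rises to a double bond. In the product `CO[C@@:2]12[CH:3]=[CH:6][C@@H:8](C1)[O:9][C@@H:4]2C1OCCO1`, O9 links C8 to C4, and C2 and C8 remain joined through the methylene carbon of the carbon ring.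

Where do the structures behind any number come from? The saddle point and the minima on both sides were optimised at B3LYP-D3(BJ)/def2-SVP, and every other level here is a single point on those geometries. That leaves open questions. How high is the barrier of this step? What becomes of that number when the level changes, and by how many kilocalories? Unless the sentence names something else, read every energy as electronic energy at B3LYP-D3(BJ)/def2-SVP in the gas phase and every barrier as measured from the separated molecules.

Take PBE0-D3(BJ)/def2-TZVP and then ωB97M-V/def2-TZVP, one at a time. For this saddle point, from B3LYP-D3(BJ)/def2-SVP to PBE0-D3(BJ)/def2-TZVP//B3LYP-D3(BJ)/def2-SVP the barrier, counted from the separated molecules, rises by 1.3 kcal/mol; both barriers are in electronic energy in the gas phase. With the remaining level, from B3LYP-D3(BJ)/def2-SVP to ωB97M-V/def2-TZVP//B3LYP-D3(BJ)/def2-SVP the barrier, counted from the separated molecules, rises by 4.6 kcal/mol; both barriers are in electronic energy in the gas phase.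

A shift by itself leaves the sceptic asking for the barriers themselves, each with its level attached. The calculation starts from a barrier of 14.0 kcal/mol at B3LYP-D3(BJ)/def2-SVP in the gas phase, in electronic energy, above the separated molecules. Next in the same order of levels comes a barrier of 15.3 kcal/mol at PBE0-D3(BJ)/def2-TZVP//B3LYP-D3(BJ)/def2-SVP in the gas phase, in electronic energy, above the separated molecules. The third computed value is a barrier of 18.6 kcal/mol at ωB97M-V/def2-TZVP//B3LYP-D3(BJ)/def2-SVP in the gas phase, in electronic energy, above the separated molecules.

What about the other end of the step, where the two molecules have become one? Here too each value needs its level named. The computed starting point is a -10.6 kcal/mol reaction energy at B3LYP-D3(BJ)/def2-SVP in the gas phase, in electronic energy, between the separate, relaxed molecules of the two sides. Beside it stands a -11.8 kcal/mol reaction energy at PBE0-D3(BJ)/def2-TZVP//B3LYP-D3(BJ)/def2-SVP in the gas phase, in electronic energy, between the separate, relaxed molecules of the two sides. The third value for the step is a -12.0 kcal/mol reaction energy at ωB97M-V/def2-TZVP//B3LYP-D3(BJ)/def2-SVP in the gas phase, in electronic energy, between the separate, relaxed molecules of the two sides.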